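Notes to self on the cycloaddition `FC(F)(F)/[CH:6]=[CH:7]/[CH:3]=[CH2:1].O=C/[CH:8]=[CH:4]/Cl>>O=C[C@@H:8]1[C@@H:6](C(F)(F)F)[CH:7]=[CH:3][CH2:1][C@H:4]1Cl`. Start with what sits where. In the diene `FC(F)(F)/[CH:6]=[CH:7]/[CH:3]=[CH2:1]` the trifluoromethyl group is on C6, while the other end, C1, is a plain methylene end; C7 and C3 are the inner carbons and carry only hydrogen. In the alkene partner `O=C/[CH:8]=[CH:4]/Cl` the aldehyde group is on C8 and the chlorine is on C4, on opposite sides of the double bond as drawn.

Bookkeeping from the drawings: C1-C4 forms and C6-C8 forms. C1-C3, C7-C6 and C4-C8 each drop to a single bond, and C3-C7 rises to a double bond. So the carbon with the trifluoromethyl group ends up joined to the carbon with the aldehyde group, and the methylene end is joined to the carbon with chlorine. The product `O=C[C@H:8]1[C@H:4](Cl)[CH2:1][CH:3]=[CH:7][C@@H:6]1C(F)(F)F` is a cyclohexene with three stereocentres, at C8, C6 and C4.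

At the saddle point the reacting atoms form a ring of six atoms; the diene is s-cis and the approach is exo. The saddle point and the minima on both sides were optimised at B3LYP-D3(BJ)/def2-SVP; every other level is a single point on those geometries.

Questions for later: how high is the barrier for this step, and by how much does the number differ when the level is changed? What does the change to the second level with the same basis set do, and what does the change to the third level do?

Convention before any energy: the level is B3LYP-D3(BJ)/def2-SVP in the gas phase and the energies are given in electronic energy, unless something else is named; a barrier is counted from the separated molecules.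

Shifts come next, taken in the order of the level names. With the basis set kept, going from B3LYP-D3(BJ)/def2-SVP to PBE0-D3(BJ)/def2-SVP//B3LYP-D3(BJ)/def2-SVP, in electronic energy in the gas phase, lowers the barrier, counted from the separated molecules, by 1.7 kcal/mol. With the other basis set as well, going from B3LYP-D3(BJ)/def2-SVP to PBE0-D3(BJ)/def2-TZVP//B3LYP-D3(BJ)/def2-SVP, in electronic energy in the gas phase, raises the barrier, counted from the separated molecules, by 3.0 kcal/mol.

Now the barriers themselves, same order of levels: the barrier in electronic energy above the separated molecules in the gas phase, always with the saddle point and the minima on both sides as optimised at B3LYP-D3(BJ)/def2-SVP, comes to 11.6 kcal/mol at B3LYP-D3(BJ)/def2-SVP, 9.8 kcal/mol at PBE0-D3(BJ)/def2-SVP and 14.6 kcal/mol at PBE0-D3(BJ)/def2-TZVP.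

Reaction energies get their own paragraph, again in the same order. For the geometry's own level the calculation finds a reaction energy of -45.6 kcal/mol in electronic energy between the separate, relaxed molecules of the two sides at B3LYP-D3(BJ)/def2-SVP in the gas phase. The second level has a reaction energy of -55.4 kcal/mol in electronic energy between the separate, relaxed molecules of the two sides at PBE0-D3(BJ)/def2-SVP//B3LYP-D3(BJ)/def2-SVP in the gas phase. For the third level the computed value is a reaction energy of -47.0 kcal/mol in electronic energy between the separate, relaxed molecules of the two sides at PBE0-D3(BJ)/def2-TZVP//B3LYP-D3(BJ)/def2-SVP in the gas phase.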